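Which bonds have to be made and broken in `Clc1ccc(-c2cccc[n:5]2)cc1.C[C:9](=[O:7])[O:1][OH:8]>>Clc1ccc(-c2cccc[n+:5]2[O-:8])cc1.C[C:9]([OH:7])=[O:1]`, and what stands on each side of the step?

The step drawn here, read from left to right, is an oxidation of a pyridine at nitrogen to its N-oxide by a peracid.

Two bonds have to be made, N5-O8 and H8-O7, and two have to be broken, O8-H8 and O8-O1. On the left, `Clc1ccc(-c2cccc[n:5]2)cc1` is a pyridine ring with a para-chlorophenyl group on the ring carbon next to N5, the one reacting atom of this molecule; N5 is a neutral ring nitrogen bonded to no oxygen. Its partner `C[C:9](=[O:7])[O:1][OH:8]` is peracetic acid, whose peroxide unit runs from the acyl carbon C9 through O1 to O8 and ends in H8, while O7 is the carbonyl oxygen, double-bonded to C9. O8 changes partners: it gives up O1 and H8 and takes up N5. On the right, `[O-:8][n+:5]1ccccc1-c1ccc(Cl)cc1` is the N-oxide of the pyridine: O8 is its only oxygen, bonded to N5 alone, and the drawing puts a formal plus charge on N5 and a formal minus charge on O8. The other product, `C[C:9](=[O:1])[OH:7]`, is acetic acid, neutral as drawn. H8 has passed from O8 to O7, between two oxygens of the one peracid. O1-C9 rises to a double bond and C9-O7 drops to a single bond: the carbonyl oxygen of the peracid, O7, is the hydroxyl oxygen of the acid, and O1 is its carbonyl oxygen.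

A reaction energy here is the product side's energy less the reactant side's, taken between the separate, relaxed molecules of the two sides; throughout this class two molecules become two others; energies, geometries and harmonic frequencies alike come from B3LYP-D3(BJ)/def2-SVP, gas phase; 298.15 K, every species an ideal gas at 1 atm. For this step the calculation gives a reaction energy of -23.5 kcal/mol in electronic energy and of -21.8 kcal/mol in free energy: its correction is +1.7 kcal/mol. By itself the entropy term is +1.2 kcal/mol: no molecule is gained or lost, so little free motion is traded for vibration or back; zero-point energy and thermal enthalpy make up the other +0.5 kcal/mol of the correction. For the 2,071 computed steps of whatever class in which two molecules become two others, the largest with 23 non-hydrogen atoms, the corrections centre on a median of +1.9 kcal/mol, with four in five between +0.1 kcal/mol and +3.7 kcal/mol; for a similar step of a class not counted here: add 1.9 kcal/mol to its electronic reaction energy; margin 1.8 kcal/mol. A step run backwards has the opposite correction, though, so that estimate holds only for steps like those counted. Within the class, over 58 counted steps, the correction has its median at +1.0 kcal/mol; +0.8 kcal/mol to +1.7 kcal/mol holds four of five; this step lies at the upper end of that range. For a further step of the class: add 1.0 kcal/mol to its electronic reaction energy to obtain the one in free energy; margin 0.7 kcal/mol (how far that range reaches from its median); what the margin covers is the correction's spread, not the error of a reaction energy. This step by the coarser rule: -21.6 kcal/mol, against -21.8 kcal/mol from the calculation, a gap of 0.2 kcal/mol, inside that rule's margin of 1.8 kcal/mol. By the class's median, -23.5 kcal/mol plus 1.0 kcal/mol, the estimate for this step is -22.5 kcal/mol: a gap of 0.7 kcal/mol to the computed -21.8 kcal/mol, inside the class's margin of 0.7 kcal/mol; the nearer estimate is the coarser one.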